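Start with me at the reactant end of the path, where every bond still stands as drawn. Here is the reaction as drawn: `C[Si](C)(C)[C:4](C)=[N+:7]=[N-:5].Cl[C:6]#[CH:8]>>C[Si](C)(C)[C@:4]1(C)[N:7]=[N:5][CH:8]=[C:6]1Cl`. Read the labels with me, side by side. In the diazo compound, C4 carries a methyl group and a silicon atom with three methyl groups of its own. C4 is joined to N7, and N7 to the terminal N5. N7 bears the formal positive charge and N5 the formal negative one. In the alkyne, C6 carries the chlorine and C8 the hydrogen, and these two carbons share a triple bond. On the right stands one molecule with a ring of five atoms. Trace it with your finger: C4 to N7, N7 to N5, N5 to C8, C8 to C6, C6 back to C4.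

As drawn, from left to right, this step is a 1,3-dipolar cycloaddition of a diazo compound to an alkyne.

Now compare the two sides atom by atom. Two bonds form, C4-C6 and N5-C8. C4-N7 drops to a single bond, and C6-C8 drops to a double bond. C4 ends up with four single bonds, to the methyl carbon, the silicon, N7 and C6. C6 keeps its chlorine, C8 keeps its hydrogen, and neither nitrogen carries a formal charge on the right. Write C4-C6 and N5-C8 in your notes: these are the two bonds to watch along the path.

One convention for all that comes: the level is B3LYP-D3(BJ)/def2-SVP in the gas phase and the energies are given in electronic energy, unless something else is named; a barrier is counted from the complex of the two partners. And a word on the bonds: by bond order is meant the Wiberg bond order in the IAO basis.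

How far apart are C4 and C6 on the climb, and N5 and C8? At 25% of the stretch of the path in which the bonds change the electronic energy at B3LYP-D3(BJ)/def2-SVP in the gas phase is 14.8 kcal/mol above the complex of the two partners, with C4-C6 at 2.32 Å (bond order 0.24), N5-C8 at 2.37 Å (0.21).

Where does the transition state lie? The transition state lies at 28% of the stretch of the path in which the bonds change. Judged by how far the bond changes have come, the transition state is early.

How high is the climb? The calculation gives a barrier in electronic energy above the complex of the two partners at B3LYP-D3(BJ)/def2-SVP in the gas phase that comes to 15.1 kcal/mol. Beside it stands a barrier in electronic energy above the complex of the two partners at ωB97M-V/def2-TZVP//B3LYP-D3(BJ)/def2-SVP in the gas phase that comes to 17.5 kcal/mol. Along the path the bonds change in one stage.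

Now cross the transition state and look again at C4, C6, N5 and C8. What do those two pairs of atoms show now? At 74% of the stretch of the path in which the bonds change the electronic energy at B3LYP-D3(BJ)/def2-SVP in the gas phase is 24.8 kcal/mol below the complex of the two partners, with C4-C6 at 1.66 Å (bond order 0.91), N5-C8 at 1.84 Å (0.81).

At 74% of that stretch the path is not yet at its end: the energy there lies 33.3 kcal/mol above the minimum at the product end of the path. The step as a whole comes with a reaction energy in electronic energy between the minima at the two ends of the path at B3LYP-D3(BJ)/def2-SVP in the gas phase that comes to -58.1 kcal/mol.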